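How close can somebody get to this transition state with nothing but the structures in hand?

Start with what the forecaster could see and what it could not. It saw the structures, the bonds that change, the level and the medium, and it knew what was being asked. It saw no number of the calculation. The step as drawn is `CC(=O)[N-:3]/[N+:4](C)=[N:7]/C.CS[C:9]#[C:2]C>>CS[C:9]1=[C:2](C)[N:7](C)[N:4](C)[N:3]1C(C)=O`. As drawn, from left to right, this step is a 1,3-dipolar cycloaddition of an azimine to an alkyne. To put names to the two molecules, partner A is `C/[N:7]=[N+:4](\C)[N-:3]C(C)=O`, which bears N3, N4 and N7, and partner B is `C[C:2]#[C:9]SC`, which bears C2 and C9.

Now read the drawing slowly. N3 carries the acetyl group and the formal negative charge. N4 carries a methyl group and the formal positive charge, and N7 carries a methyl group. On the other molecule, C9 carries the methylthio group and C2 carries a methyl group. Two bonds form, N7-C2 and N3-C9, and nothing breaks. N7-N4 drops to a single bond, and C2-C9 drops from a triple to a double bond. The product holds a five-membered ring of three nitrogens and two carbons.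

From here we follow the forecaster. The forecaster reasoned that N3 would keep its nucleophilic character even with the acetyl group sharing its negative charge. It reasoned that N7 would be the electrophilic end of the dipole. The forecaster thought that sulfur lone pairs would push density onto C2 and leave C9 the more electrophilic carbon. The forecaster concluded that the pairing of N3 with C9 and of N7 with C2 would be electronically matched. It expected N3-C9 to be the shorter of the two partial bonds at the transition state and N7-C2 the longer.

The barrier came next in its reasoning. The forecaster expected the nitrogen framework to gain by becoming a neutral ring. It expected the sulfur to activate the alkyne and the matched polarity to lower the cost. It expected the lost conjugation of N3 with the acetyl group to raise the barrier somewhat. The forecaster weighed these points and guessed one figure for the barrier. It pictured bond formation under way but incomplete and expected a central transition state.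

Now we turn to the calculation, and to the path itself: the path runs in one stage. Take the geometry of the saddle point one bond at a time. The optimised structure has N7-C2 at 2.08 Å at the transition state. The forecast of 2.35 Å for N7-C2 came out 0.27 Å too long. The other new contact is N3-C9 at 2.24 Å. The forecast of 2.10 Å for N3-C9 came out 0.14 Å too short, which counts as a hit. But the guess that N3-C9 would be the shorter of the two partial bonds does not hold. For a yardstick, look at the closed ring, which has N7-C2 at 1.42 Å at the product end of the path and N3-C9 at 1.44 Å.

Now take the bonding itself: by bond order is meant the Wiberg bond order in the IAO basis, by charge the IAO charge, at B3LYP-D3(BJ)/def2-SVP. The saddle point carries N7-C2 with a bond order of 0.37 at the transition state and N3-C9 with a bond order of 0.27. The bonds already present in the two partners stand there as N7-N4 with a bond order of 1.34 and C2-C9 with a bond order of 2.32. Counted as progress, N7-C2 has made 35% of its change in bond order, and N3-C9 has made 27% of its change in bond order. The two forming bonds have made 31% of their change in bond order on average. The blind forecast that the transition state would be central does not hold: the saddle point is early.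

That leaves the energies of the step, and for these the level is ωB97M-V/def2-TZVP//B3LYP-D3(BJ)/def2-SVP in the gas phase and the energies are given in electronic energy, unless something else is named; a barrier is counted from the separated molecules. Reaching the saddle-point geometry costs each partner something, and the electronic distortion energy of partner A at B3LYP-D3(BJ)/def2-SVP in the gas phase, 7.5 kcal/mol, is smaller than that of partner B, 15.6 kcal/mol. The pair also shows an electronic interaction energy of -13.8 kcal/mol between the two distorted partners at the transition state at B3LYP-D3(BJ)/def2-SVP in the gas phase. Across the frontier orbitals, the gap from the HOMO of partner B to the LUMO of partner A at B3LYP-D3(BJ)/def2-SVP, 3.7 eV, is smaller than the gap from the HOMO of partner A to the LUMO of partner B at B3LYP-D3(BJ)/def2-SVP, 6.6 eV. Over the whole step the calculation has a reaction energy of -63.7 kcal/mol in electronic energy between the separate, relaxed molecules of the two sides at ωB97M-V/def2-TZVP//B3LYP-D3(BJ)/def2-SVP in the gas phase. The climb itself appears first as a barrier in electronic energy above the separated molecules at B3LYP-D3(BJ)/def2-SVP in the gas phase that comes to 9.2 kcal/mol. The second figure is a barrier in electronic energy above the separated molecules at ωB97M-V/def2-TZVP//B3LYP-D3(BJ)/def2-SVP in the gas phase that comes to 16.5 kcal/mol. The blind forecast of 18.0 kcal/mol for the barrier in electronic energy above the separated molecules at ωB97M-V/def2-TZVP//B3LYP-D3(BJ)/def2-SVP in the gas phase came out 1.5 kcal/mol too high, which counts as a hit.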